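What actually happens, bond by bond, when `CC[C@@H:6](C)[C:4](=O)[CH:2]=[N+:7]=[N-:5]` loses its nitrogen and turns into `CC[C@@H](C)C=C=O`?

Start with the bonds that have to be made and broken. C6-C2 forms, C6-C4 breaks and C2-N7 breaks. Alongside these, C4-C2 rises to a double bond, and N7 and N5 leave as `N#N`. Here is the whole step with the atoms labelled: `CC[C@@H:6](C)[C:4](=O)[CH:2]=[N+:7]=[N-:5]>>CC[C@@H:6](C)[CH:2]=[C:4]=O.[N:7]#[N:5]`.

Let us read that drawing slowly. In the reactant, C4 is the carbonyl carbon, and it has three neighbours: the oxygen, C2 and C6. C6 is the stereocentre of the molecule, and it carries a hydrogen, a methyl group and an ethyl group. C2 carries one hydrogen and the chain of two nitrogens, with N7 bonded to C2 and N5 at the end of the chain. N7 bears the positive formal charge and N5 the negative one.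

In the product, C6 is bonded to C2 and no longer to C4. So C6, with its three substituents, has moved from one carbon to its neighbour, and the carbon that loses the nitrogen is the carbon that takes up C6. C4 keeps its oxygen and is doubly bonded to both the oxygen and C2.

That leaves three questions. Where on the path does the transition state lie? How high is it? And do the changing bonds move together or one after the other?

To answer them, we walk along the path from the reactant end, and we need a convention for the numbers. For everything that comes, energies are given in electronic energy at B3LYP-D3(BJ)/def2-SVP in the gas phase, unless something else is named, and a barrier is counted from the minimum at the reactant end of the path. Also, bond orders are Wiberg bond orders in the IAO basis.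

Keep your eye on three bonds: C6-C2, which forms; C6-C4, which breaks; and C2-N7, which breaks. Here is the molecule on the way up. At 26% of the stretch of the path in which the bonds change the electronic energy at B3LYP-D3(BJ)/def2-SVP in the gas phase is 41.2 kcal/mol above the minimum at the reactant end of the path, with C6-C2 at 2.31 Å (bond order 0.11), C6-C4 at 1.59 Å (0.82), C2-N7 at 1.95 Å (0.42).

Now look for the top of the path. The transition state comes at 34% of the stretch of the path in which the bonds change. How high is that top? The calculation finds a barrier of 42.1 kcal/mol in electronic energy above the minimum at the reactant end of the path at B3LYP-D3(BJ)/def2-SVP in the gas phase. Beside it stands a barrier of 33.8 kcal/mol in electronic energy above the minimum at the reactant end of the path at ωB97M-V/def2-TZVP//B3LYP-D3(BJ)/def2-SVP in the gas phase. And where does the top lie among the bond changes? Judged by how far the bond changes have come, the transition state is early.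

Next comes the question of order. Compare the carbon-nitrogen bond with each of the two carbon-carbon bonds in turn. Along the path the bonds change in one stage. Along the path C6-C2 lags behind C2-N7, and along the path C6-C4 lags behind C2-N7. Each bond also has its own midpoint on the path. C2-N7 is half changed at 17% of the stretch of the path in which the bonds change. For the two carbon-carbon bonds, C6-C2 is half changed at 62% of that stretch, and C6-C4 is half changed at 57% of that stretch.

The final stop is the product end of the path. Look at the same three bonds once more, and at where the energy stands against the reactant. At 99% of the stretch of the path in which the bonds change the electronic energy at B3LYP-D3(BJ)/def2-SVP in the gas phase is 3.1 kcal/mol below the minimum at the reactant end of the path, with C6-C2 at 1.58 Å (bond order 0.88), C6-C4 at 2.17 Å (0.08), C2-N7 at 2.98 Å (0.00).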